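`COC(OC)[C:6](C)=[O+:8][BH3-:1]`

Two bonds have to be dealt with in this step: H1-C6 has to be made and B1-H1 has to be broken, and the reaction as drawn is `COC(OC)[C:6](C)=[O+:8][BH3-:1]>>COC(OC)[C@@H:6](C)[O:8][BH2:1]`. The step drawn here, read from left to right, is a hydride shift from boron to carbon in the Lewis adduct of a borane and a carbonyl compound.

Start on the left side of the arrow, with the adduct. The boron atom B1 carries three hydrogens, H1 among them, and it has one further neighbour, the oxygen O8. O8 is bonded to B1 and to C6, and the bond to C6 is drawn double. Two formal charges stand in this drawing: a plus on O8 and a minus on B1. C6 is the carbonyl carbon, and it has three neighbours: O8, a methyl group and a carbon that bears one hydrogen and two methoxy groups. This dimethoxymethyl group is therefore attached directly to the reacting carbon, and C6 itself carries no hydrogen on the left side.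

Now trace the path of H1 through the drawing. On the left it stands three bonds from C6, counted along the chain from H1 to B1, from B1 to O8 and from O8 to C6. On the right it is bonded to C6 directly. B1-H1 breaks, and B1 keeps its two other hydrogens. H1-C6 forms, and C6 then has four neighbours: the former H1, O8, the methyl group and the dimethoxymethyl group. These four are all different, and the product is drawn with a defined configuration at C6. C6-O8 drops to a single bond in the same step. B1-O8 is drawn as a single bond on both sides of the arrow. O8 stays attached to both B1 and C6, so the chain of B1, O8 and C6 remains in one piece. The product is drawn with no formal charge on any atom. The methyl group and the two methoxy groups come through the step as drawn on the left, and the four atoms at work are B1, H1, C6 and O8.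

Energies are electronic, at B3LYP-D3(BJ)/def2-SVP in the gas phase, counted from the minimum at the reactant end of the path; how far a bond has come means the share made of its change in Wiberg bond order between the path's two ends. This step's barrier is 13.9 kcal/mol and its reaction energy -36.6 kcal/mol. At the saddle point H1-C6 measures 2.12 Å (bond order 0.05) and B1-H1 measures 1.24 Å (bond order 0.90). There the two forming and breaking bonds have come 6% of their way on the mean; in its class, 180 steps computed alike, the median is 11% and eight of ten lie between 4% and 14%: this step lies inside that span. These steps split at their median reaction energy, -37.6 kcal/mol: the more downhill half has its saddle points at a median of 12%, the other half at 9%: 3 points apart, the more downhill half the further along, but step by step the tie is weak (a correlation of -0.23 between reaction energy and progress; short of -0.50): in this class the two halves do not part clearly; this step is of the less downhill half. Its class beside two others computed alike, in the order of their median reaction energies; each gives that median and the median of how far the bonds have come at the saddle points: this step's class, 180 steps: -37.6 kcal/mol, 11%; a transfer of two hydrogens from an amine borane to a carbonyl group, 151 steps: -16.4 kcal/mol, 38%; a retro-hetero-Diels-Alder loss of carbon dioxide from a 3,6-dihydro-2-pyranone to a diene, 494 steps: -0.4 kcal/mol, 53%. Within 7 points of the median of this step's class: there lie eight of ten or more of its steps, and so much a next step of the class has to allow for.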